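Bonds to make and break, read off `c1cc[n:5]c(C2CCC2)c1.[CH2:1]1[O:2][O:7]1>>c1cc[n+:5]([O-:2])c(C2CCC2)c1.[CH2:1]=[O:7]`: N5-O2 has to be made, and O2-O7 and O2-C1 have to be broken. The step drawn here, read from left to right, is an oxidation of a pyridine at nitrogen to its N-oxide by a dioxirane. The pyridine, `c1ccc(C2CCC2)[n:5]c1`, is a six-membered ring of five carbons and one nitrogen, and it carries a cyclobutyl group, a four-membered carbon ring joined through one of its own carbons. That group stands on a ring carbon directly bonded to N5, and the other ring neighbour of N5 is a carbon bearing hydrogen. The dioxirane, `[CH2:1]1[O:2][O:7]1`, is a three-membered ring of one carbon and two oxygens. In it the methylene carbon C1 is bonded to both O2 and O7, and O2 and O7 are bonded to each other. O2 passes from the dioxirane to N5. The remaining pair, C1 and O7, is formaldehyde, `[CH2:1]=[O:7]`, and O7-C1 rises to a double bond there. The other product, `[O-:2][n+:5]1ccccc1C1CCC1`, has three neighbours on N5: two ring carbons and O2. N5 carries a formal positive charge and O2 a formal negative charge. The geometries come from B3LYP-D3(BJ)/def2-SVP and stay the same at both levels; all energies are electronic energies in the gas phase; by reaction energy is meant the difference between the separate, relaxed molecules of the two sides. This step's reaction energy reads -35.3 kcal/mol at B3LYP-D3(BJ)/def2-SVP and -28.4 kcal/mol at ωB97M-V/def2-TZVP: the reaction energy shifts by +6.9 kcal/mol. Within the class, over 36 counted steps, the median shift is +6.8 kcal/mol and eight of ten fall between +6.2 kcal/mol and +7.7 kcal/mol; this step is not among those counted; it lies inside that span. Given a further step of the class, the class's rule gives that step's reaction energy at ωB97M-V/def2-TZVP as the one at B3LYP-D3(BJ)/def2-SVP plus 6.8 kcal/mol, usually to within 0.9 kcal/mol, as far as that span reaches from the median; that margin is on the change of level alone. For this step the rule yields -35.3 kcal/mol plus 6.8 kcal/mol, that is -28.5 kcal/mol; the calculation at ωB97M-V/def2-TZVP has -28.4 kcal/mol; the difference, 0.1 kcal/mol, is inside the margin; without the median shift the two values lie 6.9 kcal/mol apart.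

How often such an estimate holds was counted on some computed cases of the class; for further cases it may hold less often.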